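In `CC(C)(C)[N:6]([CH:2]=[O:9])[Si:7](C)(C)C>>CC(C)(C)/[N:6]=[CH:2]/[O:9][Si:7](C)(C)C`, the bond to be made is Si7-O9 and the bond to be broken is Si7-N6. As drawn, from left to right, this step is a 1,3-shift of a silyl group from nitrogen to oxygen.

The reactant is a formamide whose nitrogen, N6, carries no hydrogen. N6 bears three groups: the formyl carbon C2, a tert-butyl group attached through its quaternary carbon, and the silicon atom Si7. Si7 holds three methyl groups in addition to N6, and these make up a trimethylsilyl group. C2 carries one hydrogen, a single bond to N6 and a double bond to O9. O9 is terminal, with C2 as its one neighbour in the reactant. The atoms N6, C2 and O9 form an open chain, with Si7 attached at the nitrogen end and O9 standing free at the other end. Neither molecule contains a ring as drawn, and both are neutral, with no formal charge on any atom. The two are isomers. The tert-butyl group, the three methyl groups on silicon and the hydrogen on C2 stay attached where they are, and none of their bonds appears among those that change. Besides the two bonds at silicon, the chain itself changes: N6-C2 rises to a double bond and C2-O9 drops to a single bond. The product is a silyl imidate, new in its Si7-O9 bond and its N6-C2 double bond: N6 now bears the tert-butyl group and C2 alone, and O9 links C2 to Si7.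

Gas phase, electronic energies, barriers from the reactant at its lowest located minimum; the geometries come from B3LYP-D3(BJ)/def2-SVP. This step's barrier is 13.4 kcal/mol at B3LYP/def2-SVP and 14.9 kcal/mol at B3LYP-D3(BJ)/def2-SVP: it moves by +1.5 kcal/mol. The 137 steps of its class computed alike show +1.0 kcal/mol in the median for that change, eight of ten between +0.6 kcal/mol and +1.5 kcal/mol: this step lies at the upper edge of that span. In eight of ten or more of these steps the class's median, added to the barrier at B3LYP/def2-SVP, gave the barrier at B3LYP-D3(BJ)/def2-SVP to within 0.5 kcal/mol: on a next step of the class computed alike allow for that much. For this step too the sum came within the allowance: 14.4 kcal/mol, 0.5 kcal/mol from its barrier at B3LYP-D3(BJ)/def2-SVP; with nothing added the two barriers lie 1.5 kcal/mol apart; this step is one of the 137 steps counted.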